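The forecaster could see the structures of the step and the bonds that change. It could see no number of the calculation. The step as drawn is `C[C:9]1=[C:7](c2ccc(Cl)cc2)[O:10][C:1](=[O:3])[C:6]1=[O:8]>>C[C:9]([C:7](c1ccc(Cl)cc1)=[O:10])=[C:6]=[O:8].[C-:1]#[O+:3]`. The step drawn here, read from left to right, is a loss of carbon monoxide from a furan-2,3-dione to an alpha-oxoketene.

What do the drawn structures settle? The ring of the reactant has five atoms. C1 bears O3 and stands between O10 and C6. C9 bears the methyl group, and C7 bears the aryl ring with its chlorine. O10-C1 and C1-C6 break, and C1 leaves with O3 as carbon monoxide. C1-O3 rises to a triple bond, and in the remaining chain O10-C7 rises to a double bond, C6-C9 rises to a double bond and C9-C7 drops to a single bond.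

How far apart should the atoms stand at the saddle point? The forecaster reasoned that a bond between two carbonyl carbons was weak and long already in the reactant. It expected C1-C6 to stretch to a greater distance at the transition state than O10-C1. The forecaster thought that O10-C1 should keep some partial bonding until C1 collapsed into carbon monoxide. It still expected that acyl bond to be clearly broken.

How high should the climb be? The forecaster reasoned that two bonds had to break with small compensation until the product geometry was reached. It judged that the stabilised product and the strong extruded fragment should ease that cost.

Where on the path should the saddle point lie? The forecaster pictured it midway between reactant and product.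

Now the distances at C1. The optimised structures have O10-C1 at 1.38 Å at the reactant end of the path and O10-C1 at 2.13 Å at the transition state. The forecast of 1.85 Å for O10-C1 turned out 0.28 Å too short. For the other bond at C1 the path has C1-C6 at 1.55 Å at the reactant end of the path and C1-C6 at 2.15 Å at the transition state. The forecast of 2.05 Å for C1-C6 turned out 0.10 Å too short, which counts as a hit.

How high is the barrier? What follows is electronic energy at ωB97M-V/def2-TZVP on geometries from B3LYP-D3(BJ)/def2-SVP in the gas phase, with each barrier counted from the reactant at its lowest located minimum, wherever nothing else is named. The two sides of the step differ by a 16.5 kcal/mol reaction energy in electronic energy between the separate, relaxed molecules of the two sides at ωB97M-V/def2-TZVP//B3LYP-D3(BJ)/def2-SVP in the gas phase. The climb to the saddle point comes next. One set of structures, the saddle point and the minima on both sides as optimised at B3LYP-D3(BJ)/def2-SVP, gives a barrier in electronic energy above the reactant at its lowest located minimum in the gas phase of 35.7 kcal/mol at B3LYP-D3(BJ)/def2-SVP, 31.4 kcal/mol at B3LYP-D3(BJ)/def2-TZVP, 34.5 kcal/mol at M06-2X/def2-TZVP, 39.3 kcal/mol at PBE0-D3(BJ)/def2-TZVP and 33.1 kcal/mol at ωB97M-V/def2-TZVP. The blind forecast of 32.0 kcal/mol for the barrier in electronic energy above the reactant at its lowest located minimum at ωB97M-V/def2-TZVP//B3LYP-D3(BJ)/def2-SVP in the gas phase turned out 1.1 kcal/mol too low, which counts as a hit.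

What does the saddle point look like? The bond orders are of Wiberg's kind, in the IAO basis and the charges are IAO charges, at B3LYP-D3(BJ)/def2-SVP. At C1 the calculation has an O10-C1 bond order of 0.21 at the transition state and a C1-C6 bond order of 0.30. Around the opening ring stand an O10-C7 bond order of 1.59, a C6-C9 bond order of 1.45 and a C9-C7 bond order of 1.17. The two carbonyl groups on the ring show a C1-O3 bond order of 2.41 and a C6-O8 bond order of 1.97.

Next the charges. O10 carries -0.32 e on O10 at the reactant end of the path and -0.42 e on O10 at the transition state. C1 carries 0.47 e on C1 at the reactant end of the path and 0.25 e on C1 at the transition state.

How far along the path is the saddle point? Along the path the bonds change in one stage. The two breaking bonds have a synchronicity of 0.90 at the transition state. O10-C1 stands at 80% of its change in bond order at the transition state, and C1-C6 stands at 66% of its change in bond order. The two breaking bonds have made 73% of their change in bond order on average. The blind forecast that the transition state would be central does not hold: the saddle point is late.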